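Student: In `C/[N:1]=[CH:9]\[C:4](=[O:5])[NH:3]C>>C[N:1]([CH:9]=[C:4]=[O:5])[NH:3]C`, what has to happen to the atoms, and how does the energy run while it happens?

Tutor: Start with the bonds that are made and broken. N3-N1 forms. N3-C4 breaks. Those are the only two bonds that appear or disappear in the drawing, and both involve N3, the nitrogen of the methylamino group.

Now read the reactant, `C/[N:1]=[CH:9]\[C:4](=[O:5])[NH:3]C`. N1 is the imine nitrogen and carries a methyl group. It is doubly bonded to C9, and C9 is singly bonded to the carbonyl carbon C4. C4 bears O5 and the amide nitrogen N3. In the product, `C[N:1]([CH:9]=[C:4]=[O:5])[NH:3]C`, N3 has left C4 and sits on N1. The bond C9-N1 drops to a single bond. The bond C4-C9 rises to a double bond. C4 now has only two neighbours, C9 and O5, each joined to it by a double bond as drawn.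

Count the atoms that the migration involves. N3 moves from C4 to N1, and between those two stands C9. At the transition state N1, C9, C4 and N3 form a ring of four atoms, while O5 stays outside it.

That leaves several questions. How does the path run as a whole? Where does the transition state lie on it? Which of the two bonds at N3 has come further there? How high is the barrier? Two conventions are needed to answer them. For the energies, barriers are counted from the minimum at the reactant end of the path; unless something else is named they are given in electronic energy, in the gas phase, at B3LYP-D3(BJ)/def2-SVP. For the bonds, by bond order is meant the Wiberg bond order in the IAO basis, by charge the IAO charge.

On the overall course, the path runs in one stage.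

Now walk along it, watching N3 and its two partners, C4 and N1. Look at the distance from N3 to N1 and at the amide bond: 26% into the stretch of the path in which the bonds change, the electronic energy at B3LYP-D3(BJ)/def2-SVP in the gas phase stands at 38.1 kcal/mol above the minimum at the reactant end of the path; N3-N1 is 2.43 Å long (bond order 0.03), N3-C4 is 1.44 Å long (1.01).

Next comes the top of the path. As for its location, the transition state comes at 50% of the stretch of the path in which the bonds change, and judged by how far the bond changes have come, the transition state is central. What about the two bonds at N3 there? The optimised saddle point settles this: at the transition state, N3-N1 is further along than N3-C4. Each bond also has its own midpoint on the path: N3-N1 reaches half of its change at 48% of the stretch of the path in which the bonds change, and N3-C4 reaches half of its change at 61% of that stretch.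

How high is the top? The climb comes out as a barrier of 80.4 kcal/mol in electronic energy above the minimum at the reactant end of the path at B3LYP-D3(BJ)/def2-SVP in the gas phase. A single-point energy on the same geometries yields a barrier of 82.7 kcal/mol in electronic energy above the minimum at the reactant end of the path at ωB97M-V/def2-TZVP//B3LYP-D3(BJ)/def2-SVP in the gas phase.

Finally go to the product end and look once again at N3, at its new partner N1 and at the carbon it has left: 99% into the stretch of the path in which the bonds change, the electronic energy at B3LYP-D3(BJ)/def2-SVP in the gas phase stands at 51.5 kcal/mol above the minimum at the reactant end of the path; N3-N1 is 1.45 Å long (bond order 0.97), N3-C4 is 2.30 Å long (0.12).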